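A: The forecaster saw the structures, the bonds that change and what was asked, and it saw no number of the calculation. The step as drawn: `[CH:2]([C@]12CC=C3CC[C@@H]3[C@@]2(C)CC[C@H](O)C1)=[O:10].[CH:3]1=[C:9]([N:1]2CCC[C@H]2C(=O)[OH:4])CCOC1>>C1C[C@H](O)C[C@]2([C@]1([C@@H]1C(CC1)=CC2)C)[C@H:2]([OH:10])[C@H:3]1/[C:9](CCOC1)=[N+:1]1\CCC[C@H]1C([O-:4])=O`

B: Read me the atoms.

A: In the reactants, C2 is the aldehyde carbon, double-bonded to O10. C3 is the enamine carbon, double-bonded to C9, and C9 carries N1 of the proline ring. O4 is the carboxylic acid oxygen that bears H4. In the product, C2-C3 and O10-H4 are new bonds and H4-O4 is lost. N1-C9 rises to a double bond, while C9-C3 and C2-O10 drop to single bonds. N1 bears a positive formal charge and O4 a negative one.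

The step is an addition of a proline enamine to an aldehyde.

B: What did the forecaster make of the barrier?

A: The forecaster reasoned that the moving proton would relieve the charge separation in the gas phase. It judged that bringing the partners together would carry no large cost.

B: Then what would cost energy?

A: The forecaster argued that a neopentyl-like aldehyde on a quaternary ring-fusion carbon would add to the barrier. It expected C3, as a ring carbon of the pyran, to add some cost too. The nearby ring oxygen should slightly reduce the nucleophilicity of C3. It also expected a zwitterionic product to be poorly stabilised in the gas phase.

B: And the lengths?

A: The forecaster reasoned that C2-C3 would need substantial bonding before O10 became basic enough to take the proton. It expected strong alkoxide character on O10 and judged that the gas phase would disfavour separated charge. H4 should therefore be close to shared, with H4-O4 clearly stretched.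

B: Now the calculation.

A: Both energies and geometries were obtained with OrbMol v2 (a neural network potential). Counting starts at the partners' complex, in gas-phase electronic energy. The barrier is counted from a single arrangement and conformer of the partners, and a lower one may exist.

B: How high is the climb?

A: The calculation gives the step a barrier of 15.4 kcal/mol. The blind forecast of 13.0 kcal/mol for the barrier turned out 2.4 kcal/mol too low.

B: And the product side?

A: Here the step shows a reaction energy of 2.4 kcal/mol from the first minimum to the last.

B: Take the new carbon-carbon bond.

A: The computed saddle point has a C2-C3 distance of 1.99 Å at the transition state. The guess of 2.00 Å for C2-C3 lay 0.01 Å too long. Next to it stands C2-C3 measuring 1.58 Å in the path's last minimum. GFN2-xTB provided the Wiberg bond orders.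

B: How far have the bonds around C2 and C9 changed?

A: The transition state shows C2-C3 with a bond order of 0.44 at the saddle point and C2-O10 with a bond order of 1.41. On the enamine side it has N1-C9 with a bond order of 1.41 and C9-C3 with a bond order of 1.31.

B: And the proton?

A: Around H4 the transition state has O10-H4 with a bond order of 0.22 and H4-O4 with a bond order of 0.62. In the same structure the calculation yields O10-H4 of length 1.40 Å in the transition state. The product side has O10-H4 of length 1.00 Å at the product end. The reactant side has H4-O4 measuring 0.98 Å at the path's reactant end. The saddle point has H4-O4 measuring 1.06 Å at the transition state. The forecast of 1.20 Å for H4-O4 was 0.14 Å too long. The potential was built to copy ωB97M-V with def2-TZVPD. The energy of the saddle point was lowered by three tenths of a kcal/mol, a shift fitted to DFT on similar steps. Zero-point energy is left out of the electronic energies, while a hydrogen moves in this step.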